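How high is the barrier of this step at each of three levels of theory, all on one set of structures?

The ring of atoms in which the bonds change draws on both molecules of the reaction `FC(F)(F)[C:9]([CH:7]=[CH2:8])=[CH2:3].C/[N:5]=[CH:2]/c1ccncc1>>C[N:5]1[CH2:8][CH:7]=[C:9](C(F)(F)F)[CH2:3][C@H:2]1c1ccncc1`, and at the saddle point it holds six reacting atoms: C2, C3, C9, C7, C8 and N5. In the left-hand molecule, a chain of four carbons runs C3, C9, C7, C8. C3 and C9 share a double bond, as do C7 and C8, and C9 carries the trifluoromethyl group. In the right-hand molecule, C2 and N5 share a double bond; C2 bears the pyridine ring and N5 a methyl group. Two bonds form: C3-C2 forms and C8-N5 forms. C2-N5 drops to a single bond, C3-C9 drops to a single bond, C7-C8 drops to a single bond, and C9-C7 rises to a double bond. As drawn, from left to right, this step is a hetero-Diels-Alder reaction of a diene with a heterodienophile.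

The saddle point and the minima on both sides were optimised at B3LYP-D3(BJ)/def2-SVP, and every other level here is a single point on those structures. What barrier does each level give for this step? What reaction energy does each give? And how far does each barrier lie from the one at the level of the geometry?

Unless something else is named, an energy here is an electronic energy at B3LYP-D3(BJ)/def2-SVP in the gas phase and a barrier is counted from the separated molecules. On its own structures, the step has a 12.1 kcal/mol barrier at B3LYP-D3(BJ)/def2-SVP in the gas phase, in electronic energy, above the separated molecules. One single point on the same saddle point and minima yields a 23.3 kcal/mol barrier at B3LYP/6-31G(d)//B3LYP-D3(BJ)/def2-SVP in the gas phase, in electronic energy, above the separated molecules. The second single point yields a 15.7 kcal/mol barrier at ωB97X-D/def2-SVP//B3LYP-D3(BJ)/def2-SVP in the gas phase, in electronic energy, above the separated molecules.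

Now the product `C[N:5]1[CH2:8][CH:7]=[C:9](C(F)(F)F)[CH2:3][C@H:2]1c1ccncc1`, a ring of six atoms as drawn, with the methyl group on N5 and the trifluoromethyl group on C9. For its formation the calculation has a -35.2 kcal/mol reaction energy at B3LYP-D3(BJ)/def2-SVP in the gas phase, in electronic energy, between the separate, relaxed molecules of the two sides. The single point taken in the same order comes to a -22.7 kcal/mol reaction energy at B3LYP/6-31G(d)//B3LYP-D3(BJ)/def2-SVP in the gas phase, in electronic energy, between the separate, relaxed molecules of the two sides. The last entry for this step is a -43.2 kcal/mol reaction energy at ωB97X-D/def2-SVP//B3LYP-D3(BJ)/def2-SVP in the gas phase, in electronic energy, between the separate, relaxed molecules of the two sides.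

How far apart are the barriers, then, measured against the level of the geometry? From B3LYP-D3(BJ)/def2-SVP to B3LYP/6-31G(d)//B3LYP-D3(BJ)/def2-SVP the barrier, counted from the separated molecules, rises by 11.2 kcal/mol; both barriers are in electronic energy in the gas phase. For the remaining level, from B3LYP-D3(BJ)/def2-SVP to ωB97X-D/def2-SVP//B3LYP-D3(BJ)/def2-SVP the barrier, counted from the separated molecules, rises by 3.6 kcal/mol; both barriers are in electronic energy in the gas phase. Outside that comparison, ωB97M-V/def2-TZVP, which benchmarks usually find more accurate, gives this step a barrier of 19.6 kcal/mol and a reaction energy of -35.1 kcal/mol on the same geometries.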